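What happens when a nitrile oxide with a chlorine on its carbon meets a nitrile with an ether side chain, and how high is the barrier?

Start with what sits on the reacting atoms in the reaction as drawn, `Cl[C:2]#[N+:3][O-:6].COC[C:8]#[N:9]>>COC[c:8]1[o:6][n:3][c:2](Cl)[n:9]1`. As drawn, from left to right, this step is a 1,3-dipolar cycloaddition of a nitrile oxide to a nitrile.

The nitrile oxide, `Cl[C:2]#[N+:3][O-:6]`, is a chain of three reacting atoms: C2, N3 and O6. C2 bears one chlorine and is joined to N3 by a triple bond. N3 stands in the middle with a formal plus charge, bonded to C2 and O6. O6 is the terminal atom, with a formal minus charge and N3 as its one neighbour. The molecule has no hydrogen at all.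

The nitrile, `COC[C:8]#[N:9]`, offers two reacting atoms, C8 and N9, joined by a triple bond. N9 is the terminal atom of the cyano group and has nothing else attached to it. C8 carries a methylene group, which leads on through an ether oxygen to a methyl group. The group next to the reacting atoms is therefore a methoxymethyl group, with its ether oxygen two bonds from C8. None of the atoms in this side chain carries a label, and none of its bonds changes in the step.

Two bonds form between the partners. C2-N9 joins the chlorine-bearing carbon of the nitrile oxide to the terminal nitrogen of the cyano group. O6-C8 joins the terminal oxygen to the carbon that bears the methoxymethyl group. Each end of the three-atom chain goes to one end of the nitrile's triple bond, carbon to nitrogen and oxygen to carbon. As drawn, C2-N3 drops to a double bond, and N9-C8 drops to a double bond.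

The product, `COC[c:8]1[n:9][c:2](Cl)[n:3][o:6]1`, is new in its five-membered ring, closed by those two new bonds; it carries the chlorine on C2 and the methoxymethyl group on C8, and the formal charges on N3 and O6 are gone.

Counted from the separated molecules; in this class two molecules meet at the saddle point; all at B3LYP-D3(BJ)/def2-SVP, geometries and harmonic frequencies too, as ideal gases at 298.15 K and 1 atm each. A Gibbs free energy of activation adds to the electronic barrier the changes in zero-point energy, thermal enthalpy and, times minus the temperature, entropy. In electronic energy 5.4 kcal/mol, in free energy 19.2 kcal/mol: this reaction's correction comes to +13.8 kcal/mol. By itself the entropy term is +13.9 kcal/mol: two molecules that moved freely are one unit at the saddle point, and that motion is now vibration. Four in five of 56 counted reactions of the class show a correction from +11.7 kcal/mol to +13.6 kcal/mol, median +12.7 kcal/mol; here it lies over that range. For a further reaction of the class: its electronic barrier plus 12.7 kcal/mol, margin 1.0 kcal/mol: enough in at least four of five counted reactions. This reaction's own sum, 18.1 kcal/mol, misses the computed 19.2 kcal/mol by 1.1 kcal/mol: outside the margin.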